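Let us start with what is drawn. The first molecule, `CO[C:8]([CH:2]=[CH2:5])=[CH2:3]`, has four carbons in a row, C3, C8, C2 and C5, and the methoxy group sits on C8. The second, `CN(C)C(=O)[CH:6]=[CH2:9]`, has the dimethylamide carbonyl attached to C6, while C9 is a plain methylene end. In the product `CO[C:8]1=[CH:2][CH2:5][CH2:9][C@H:6](C(=O)N(C)C)[CH2:3]1` a ring of six atoms has closed. C5-C9 forms and C3-C6 forms. C2-C8 rises to a double bond, while C5-C2, C8-C3 and C9-C6 each drop to a single bond. The shape we are discussing is exo, with the amide carbonyl s-cis to the C9-C6 double bond.

What height would we give this from the structures alone? The forecaster reasoned that the methoxy group pushes electron density toward C3 and, mistakenly, that the amide leaves C6 as its counterpart (the amide in fact makes C9 the electrophilic end). From that mistaken premise it reasoned that this pairing should bring the barrier below that of an unsubstituted pair. It thought the amide a weaker puller than an ester or an aldehyde, so the help was expected to be moderate. For the reaction energy, the forecaster argued that trading pi bonds for sigma bonds should release a good deal, and that lost conjugation and the new ring should take some of it back.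

Now we need a convention: barriers are counted from the separated molecules; unless something else is named they are given in electronic energy, in the gas phase, at ωB97M-V/def2-TZVP//B3LYP-D3(BJ)/def2-SVP. For this saddle point we get a 19.0 kcal/mol barrier in electronic energy above the separated molecules at ωB97M-V/def2-TZVP//B3LYP-D3(BJ)/def2-SVP in the gas phase. On the height: the blind forecast of 19.5 kcal/mol for the barrier in electronic energy above the separated molecules at ωB97M-V/def2-TZVP//B3LYP-D3(BJ)/def2-SVP in the gas phase came out 0.5 kcal/mol too high, which counts as a hit. The blind forecast of -38.0 kcal/mol for the reaction energy in electronic energy between the separate, relaxed molecules of the two sides at ωB97M-V/def2-TZVP//B3LYP-D3(BJ)/def2-SVP in the gas phase came out 9.7 kcal/mol too high.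

Next we change the kind of energy. Zero-point energy is the vibrational energy that a molecule keeps even in its lowest state. With it included we write a 20.7 kcal/mol barrier in electronic energy with zero-point energy above the separated molecules at ωB97M-V/def2-TZVP//B3LYP-D3(BJ)/def2-SVP in the gas phase. The enthalpy version is a 19.9 kcal/mol barrier in enthalpy above the separated molecules at ωB97M-V/def2-TZVP//B3LYP-D3(BJ)/def2-SVP in the gas phase. Moving on to free energy, the same saddle point carries a 34.3 kcal/mol barrier in free energy (harmonic, 1 atm) above the separated molecules at ωB97M-V/def2-TZVP//B3LYP-D3(BJ)/def2-SVP in the gas phase. With the other standard state it becomes a 32.4 kcal/mol barrier in free energy (harmonic, 1 M) above the separated molecules at ωB97M-V/def2-TZVP//B3LYP-D3(BJ)/def2-SVP in the gas phase. Treating the low modes differently leaves us with a 32.9 kcal/mol barrier in free energy (low modes after Grimme, 1 M) above the separated molecules at ωB97M-V/def2-TZVP//B3LYP-D3(BJ)/def2-SVP in the gas phase.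

Finally, from where do we count? If the two partners meet as a complex, we have a 22.9 kcal/mol barrier in electronic energy above the complex of the two partners at ωB97M-V/def2-TZVP//B3LYP-D3(BJ)/def2-SVP in the gas phase.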